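`C/[N:9]=[CH:6]/[O:8][c:2]1ccc(-c2ccccc2Cl)cn1`

The bonds to be made and broken here are C2-N9, which forms, and C2-O8, which breaks, in the reaction `C/[N:9]=[CH:6]/[O:8][c:2]1ccc(-c2ccccc2Cl)cn1>>C[N:9]([CH:6]=[O:8])[c:2]1ccc(-c2ccccc2Cl)cn1`. The step drawn here, read from left to right, is a Chapman rearrangement. C2 is the pyridine carbon next to the ring nitrogen. On the left of the arrow it holds O8, O8 is joined to C6, and C6 carries one hydrogen and a double bond to N9, the nitrogen that bears the methyl group. On the right, N9 holds the methyl group, C6 and C2, while O8 stands on C6 alone. In the same step O8-C6 rises to a double bond and C6-N9 drops to a single bond. The pyridine ring therefore moves from O8 to N9, with C2 as its point of attachment, and the chain of O8, C6 and N9 stays connected. The chlorophenyl group is attached to the ring carbon opposite C2 and has the same place on both sides of the arrow, with its chlorine on the carbon next to the link between the two rings. What the drawing leaves open is where the transition state lies, how high it stands and in what sequence the bonds change.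

The level is B3LYP-D3(BJ)/def2-SVP in the gas phase, the energies are given in electronic energy and a barrier is counted from the minimum at the reactant end of the path, unless something else is named. Bond orders are Wiberg bond orders in the IAO basis. At C2 the two partners to look at are N9 and O8: once 1% of the stretch of the path in which the bonds change lies behind, the electronic energy at B3LYP-D3(BJ)/def2-SVP in the gas phase has come to 18.5 kcal/mol above the minimum at the reactant end of the path; C2-N9 measures 2.24 Å (bond order 0.06), C2-O8 measures 1.42 Å (0.91). Where along the path does the transition state lie? The transition state lies at 35% of the stretch of the path in which the bonds change. How high does it stand? The calculation gives a barrier that comes to 38.3 kcal/mol above the minimum at the reactant end of the path, in electronic energy at B3LYP-D3(BJ)/def2-SVP in the gas phase. Beside it stands a barrier that comes to 39.6 kcal/mol above the minimum at the reactant end of the path, in electronic energy at ωB97M-V/def2-TZVP//B3LYP-D3(BJ)/def2-SVP in the gas phase. How far have the bonds come at that point? Early or late is judged here by the bond orders: on average the two forming and breaking bonds have come 45% of their way at the transition state (early under 40%, late over 60%), which makes it central; the place on the way, in per cent of the stretch, is a second measure. The path runs in one stage. Do C2-N9 and C2-O8 change together or one after the other? Along the path C2-N9 and C2-O8 change together. Past the transition state, C2 is again the atom to look at: once 75% of the stretch of the path in which the bonds change lies behind, the electronic energy at B3LYP-D3(BJ)/def2-SVP in the gas phase has come to 1.3 kcal/mol above the minimum at the reactant end of the path; C2-N9 measures 1.48 Å (bond order 0.92), C2-O8 measures 2.25 Å (0.04). At 75% of that stretch the path is not yet at its end: the energy there lies 26.4 kcal/mol above the minimum at the product end of the path. For the whole step the calculation finds a reaction energy of -25.1 kcal/mol between the minima at the two ends of the path, in electronic energy at B3LYP-D3(BJ)/def2-SVP in the gas phase.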